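The forecaster could see the structures, the bonds that change, the level, the medium and what was asked, but it could see no number of the calculation. The step in question is `C[N:9](C)CC1CC1.C[CH2:3][Br:8]>>C[N+:9](C)(CC1CC1)[CH2:3]C.[Br-:8]`.

The step drawn here, read from left to right, is a Menshutkin reaction (an amine with an alkyl halide).

Partner A is `C[N:9](C)CC1CC1`, which bears N9, and partner B is `C[CH2:3][Br:8]`, which bears C3 and Br8. N9 carries two methyl groups and a cyclopropylmethyl group, whose ring holds three carbons. C3 is a methylene carbon that bears one methyl group and Br8. N9-C3 forms and C3-Br8 breaks.

What barrier should this pair face? The forecaster reasoned that the cyclopropylmethyl group would leave N9 an ordinary trialkylamine nitrogen. The forecaster judged that the methyl group on C3 would raise the barrier somewhat above that of a bare methyl halide. The forecaster expected the barrier usual for a tertiary amine with a primary bromide.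

How long should the two changing bonds be at the saddle point? The forecaster reasoned that bromide was a good leaving group and that C3-Br8 would stretch readily. The forecaster pictured N9-C3 as still long at that point.

What should the saddle point look like as a whole? The forecaster reasoned that bond making and bond breaking would keep pace with each other. The forecaster concluded that the transition state would be central.

Now the calculation, beginning with the bond that breaks. The path starts with C3-Br8 at 2.00 Å at the reactant end of the path. The optimised saddle point shows C3-Br8 at 2.43 Å at the transition state. The forecast of 2.45 Å for C3-Br8 was 0.02 Å too long, which counts as a hit.

The bond that forms comes next. On the far side the path ends with N9-C3 at 1.53 Å at the product end of the path. The saddle point itself has N9-C3 at 2.34 Å at the transition state. The forecast of 2.10 Å for N9-C3 was 0.24 Å too short. The three reacting atoms there make an angle N9-C3-Br8 of 159° at the transition state.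

The next question needs a scale. By bond order is meant the Wiberg bond order in the IAO basis, by charge the IAO charge, at B3LYP-D3(BJ)/ma-def2-SVP (with p functions on hydrogen). How far have the two bonds come at the saddle point? Along the path the bonds change in one stage. The computed structure carries an N9-C3 bond order of 0.26 at the transition state and a C3-Br8 bond order of 0.52. In terms of the whole change, N9-C3 stands at 28% of its change in bond order, and C3-Br8 stands at 45% of its change in bond order. On average the two forming and breaking bonds stand at 37% of their change in bond order. The blind forecast that the transition state would be central does not hold: the saddle point is early.

How much charge has moved between the partners at that point? Partner A has given up 0.23 e of charge at the transition state, and partner B has taken up 0.23 e of charge at the transition state. On N9 the path starts with a charge of -0.25 e on N9 at the reactant end of the path and then passes through a charge of -0.16 e on N9 at the transition state. For C3 the corresponding entries are a charge of -0.22 e on C3 at the reactant end of the path and a charge of -0.09 e on C3 at the transition state. Br8 goes from a charge of -0.17 e on Br8 at the reactant end of the path to a charge of -0.58 e on Br8 at the transition state.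

What does it cost to bring the partners to the saddle point? Energies enter here, and barriers are counted from the separated molecules; unless something else is named they are given in enthalpy, in a conductor-like polarizable continuum model of acetonitrile, at ωB97M-V/def2-TZVP//B3LYP-D3(BJ)/ma-def2-SVP (with p functions on hydrogen); the geometries were optimised in that medium too. The electronic distortion energy of partner A at B3LYP-D3(BJ)/ma-def2-SVP (with p functions on hydrogen) in a conductor-like polarizable continuum model of acetonitrile, 0.8 kcal/mol, is smaller than that of partner B, 15.7 kcal/mol. Next comes an electronic interaction energy of -10.6 kcal/mol between the two distorted partners at the transition state at B3LYP-D3(BJ)/ma-def2-SVP (with p functions on hydrogen) in a conductor-like polarizable continuum model of acetonitrile. The first figure for the climb is a barrier in electronic energy above the separated molecules at B3LYP-D3(BJ)/ma-def2-SVP (with p functions on hydrogen) in a conductor-like polarizable continuum model of acetonitrile that comes to 5.8 kcal/mol.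

Where does the step end? The two sides as drawn stand at a -20.9 kcal/mol reaction energy in enthalpy between the separate, relaxed molecules of the two sides at ωB97M-V/def2-TZVP//B3LYP-D3(BJ)/ma-def2-SVP (with p functions on hydrogen) in a conductor-like polarizable continuum model of acetonitrile.

The last question is the height of the barrier itself. The calculation arrives at a barrier in enthalpy above the separated molecules at ωB97M-V/def2-TZVP//B3LYP-D3(BJ)/ma-def2-SVP (with p functions on hydrogen) in a conductor-like polarizable continuum model of acetonitrile that comes to 12.9 kcal/mol. The blind forecast of 22.0 kcal/mol for the barrier in enthalpy above the separated molecules at ωB97M-V/def2-TZVP//B3LYP-D3(BJ)/ma-def2-SVP (with p functions on hydrogen) in a conductor-like polarizable continuum model of acetonitrile was 9.1 kcal/mol too high.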